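A: The first thought starts from the drawing, `C[C:8](C)([OH:9])[C:7](C)(C)[CH:1]=O>>C[C:8](C)=[C:7](C)C.O=[CH:1][OH:9]`.

The forecaster thought of a four-center fragmentation, with O9 swinging onto C1 as the neighbouring bonds let go.

B: What do the drawings themselves fix?

A: C8 carries the hydroxyl group and two methyl groups. C7 carries the aldehyde group and two methyl groups, and C1 is the aldehyde carbon. C1-O9 forms, C7-C1 and C8-O9 break, and C8-C7 rises to a double bond. The hydrogen on O9 stays there in both drawings.

B: How did the forecaster weigh the cost of such an exchange?

A: The forecaster judged a thermal four-center exchange of this kind to be electronically unfavorable. The forecaster reasoned that the methyl groups on C8 should stabilize positive charge as C8-O9 stretched, and that the carbonyl at C1 should accept the incoming oxygen cheaply. It concluded that these features would bring the barrier down from the worst case.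

B: And the look of the transition state?

A: The forecaster pictured C8-O9 far advanced in breaking, with C7-C1 also long and C1-O9 only partly made. It reasoned that the forming bond to the carbonyl carbon and the breaking C7-C1 should each sit at a length typical of such a saddle point. The forecaster judged the bonds traded to be close to balanced in energy, and it concluded that the transition state should be central.

B: Now the calculation. What stands at the saddle point?

A: The optimised structure has a single imaginary frequency of 555i cm-1, and its reacting atoms form a ring of four atoms.

B: Take the new bond.

A: The new bond settles at C1-O9 measuring 1.34 Å at the product end of the path, and the saddle point has C1-O9 measuring 1.58 Å at the transition state. The forecast of 1.90 Å for C1-O9 came out 0.32 Å too long.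

B: And the carbon-carbon bond that goes?

A: It starts from C7-C1 measuring 1.53 Å at the reactant end of the path and reaches C7-C1 measuring 1.74 Å at the transition state. For that bond, the forecast of 2.10 Å for C7-C1 came out 0.36 Å too long.

B: The third one?

A: The remaining bond runs from C8-O9 measuring 1.44 Å at the reactant end of the path to C8-O9 measuring 2.06 Å at the transition state.

B: How far have the three come in terms of bonding?

A: Charges are IAO charges and bond orders are Wiberg bond orders in the IAO basis, at B3LYP-D3(BJ)/def2-SVP. On that scale the saddle point carries a C1-O9 bond order of 0.69 at the transition state, a C7-C1 bond order of 0.64 and a C8-O9 bond order of 0.26. The carbons of the coming double bond show a C8-C7 bond order of 1.15. Set out bond by bond, C1-O9 stands at 61% of its change in bond order, C7-C1 stands at 32% of its change in bond order and C8-O9 stands at 72% of its change in bond order. Across the three, on average the three forming and breaking bonds stand at 55% of their change in bond order.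

B: And the motion across the saddle?

A: C8-O9 makes up 48% of the stretching of the three forming and breaking bonds in the imaginary mode, C7-C1 makes up 29% of the stretching of the three forming and breaking bonds in the imaginary mode and C1-O9 makes up 23% of the stretching of the three forming and breaking bonds in the imaginary mode.

B: Where does that leave the look of the transition state?

A: The blind forecast that the transition state would be central holds: the saddle point is central. Along the path the bonds change in one stage, and at the transition state, C8-O9 is further along than C7-C1.

B: That leaves the height of the climb.

A: Energies are given in electronic energy at ωB97M-V/def2-TZVP//B3LYP-D3(BJ)/def2-SVP in the gas phase, unless something else is named, and a barrier is counted from the minimum at the reactant end of the path. With the saddle point and the minima on both sides kept as optimised at B3LYP-D3(BJ)/def2-SVP, the barrier in electronic energy above the minimum at the reactant end of the path in the gas phase comes to 49.4 kcal/mol at B3LYP-D3(BJ)/def2-SVP, 56.2 kcal/mol at M06-2X/def2-TZVP and 53.6 kcal/mol at ωB97M-V/def2-TZVP. The blind forecast of 48.0 kcal/mol for the barrier in electronic energy above the minimum at the reactant end of the path at ωB97M-V/def2-TZVP//B3LYP-D3(BJ)/def2-SVP in the gas phase came out 5.6 kcal/mol too low.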